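Which bonds have to change? I read them off `CO[C:8]1=[CH:3][C@@H:9](F)[C:7]1=O>>CO[C:8](/[CH:3]=[CH:9]/F)=[C:7]=O`. C7-C9 breaks. C7-C8 rises to a double bond. C3-C9 rises to a double bond. C8-C3 drops to a single bond. The step drawn here, read from left to right, is an electrocyclic ring opening of a cyclobutenone to a vinylketene.

Now I look at what is attached where. The reactant `CO[C:8]1=[CH:3][C@@H:9](F)[C:7]1=O` is a four-membered ring of C8, C3, C9 and C7. C7 carries the carbonyl oxygen, C8 carries the methoxy group, and C9 carries the fluorine and a hydrogen. With C7-C9 broken, the ring is gone. The open chain `CO[C:8](=[C:7]=O)/[CH:3]=[CH:9]/F` keeps the methoxy group on C8 and the fluorine on C9. C7 now stands between C8 and the oxygen, with a double bond to each.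

I need a saddle point for this step and the minima on both sides. All three structures were optimised at B3LYP-D3(BJ)/def2-SVP, and every other level here is a single point on those structures. Two things are open. How high is the barrier? How far does the number differ from one level to another?

Barriers are counted from the reactant at its lowest located minimum; unless something else is named they are given in electronic energy, in the gas phase, at B3LYP-D3(BJ)/def2-SVP. I start with the level of the structures, where the calculation gives a 27.8 kcal/mol barrier in electronic energy above the reactant at its lowest located minimum at B3LYP-D3(BJ)/def2-SVP in the gas phase. The end of the step stands at an 11.1 kcal/mol reaction energy in electronic energy between the separate, relaxed molecules of the two sides at B3LYP-D3(BJ)/def2-SVP in the gas phase.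

Now I keep the structures and change the level. I take the two single points in turn and ask each the same two things. The next one brings a 32.0 kcal/mol barrier in electronic energy above the reactant at its lowest located minimum at M06-2X/6-311+G(d,p)//B3LYP-D3(BJ)/def2-SVP in the gas phase. For the end of the step it has a 12.9 kcal/mol reaction energy in electronic energy between the separate, relaxed molecules of the two sides at M06-2X/6-311+G(d,p)//B3LYP-D3(BJ)/def2-SVP in the gas phase. Set against B3LYP-D3(BJ)/def2-SVP, M06-2X/6-311+G(d,p)//B3LYP-D3(BJ)/def2-SVP raises the barrier, counted from the reactant at its lowest located minimum, by 4.2 kcal/mol, both in electronic energy in the gas phase.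

One single point remains. It brings a 33.4 kcal/mol barrier in electronic energy above the reactant at its lowest located minimum at ωB97X-D/def2-SVP//B3LYP-D3(BJ)/def2-SVP in the gas phase. Its figure for the end of the step is a 15.9 kcal/mol reaction energy in electronic energy between the separate, relaxed molecules of the two sides at ωB97X-D/def2-SVP//B3LYP-D3(BJ)/def2-SVP in the gas phase. Set against B3LYP-D3(BJ)/def2-SVP, ωB97X-D/def2-SVP//B3LYP-D3(BJ)/def2-SVP raises the barrier, counted from the reactant at its lowest located minimum, by 5.6 kcal/mol, both in electronic energy in the gas phase.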